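`COC(=O)[C:1]1=[C:2](C2OCCO2)[N:7](C)[C:4](=[O:5])[C:6]1=O`

N7-C4 and C4-C6 are the two bonds that have to be broken in `COC(=O)[C:1]1=[C:2](C2OCCO2)[N:7](C)[C:4](=[O:5])[C:6]1=O>>COC(=O)[C:1](/[C:2](C1OCCO1)=[N:7]/C)=[C:6]=O.[C-:4]#[O+:5]`, and no bond has to be made between atoms that were apart. As drawn, from left to right, this step is a loss of carbon monoxide from a pyrrole-2,3-dione to an imidoylketene. The reactant is one neutral molecule built on a five-membered ring that holds one nitrogen and four carbons. Within that ring C4 carries O5 as a carbonyl oxygen and stands between N7 and C6. C6 is a second carbonyl carbon, bonded to C4 and to C1, and C1 and C2 share the ring's carbon-carbon double bond. Outside the ring, C1 carries the ester group, C2 a dioxolane ring, attached through the carbon between that ring's two oxygens, and N7 a methyl group. Two molecules stand on the product side, and every atom of the reactant is found in one of them. One is carbon monoxide, made of C4 and O5 alone: C4-O5, a double bond on the reactant side, is here a triple bond, drawn with a formal negative charge on C4 and a formal positive charge on O5. The other is a molecule holding C1, C2, C6 and N7 in an open chain, with no formal charges. N7-C2 rises to a double bond, and N7 is now an imine nitrogen. C1-C2 drops to a single bond. C6-C1 rises to a double bond, and C6, still double-bonded to its oxygen, is the central carbon of a ketene. C1 is the link between the ketene unit and the imine unit. For both reaction energies the reactant side's energy is taken off the product side's: a difference between the separate, relaxed molecules of the two sides; everything here is at B3LYP-D3(BJ)/def2-SVP in the gas phase, the geometries and harmonic frequencies too; throughout this class one molecule becomes two; free energies are for ideal gases at 298.15 K, each species at 1 atm. In electronic energy the reaction energy is 41.5 kcal/mol, in free energy 25.5 kcal/mol: this step's correction comes to -16.0 kcal/mol. -12.6 kcal/mol is the entropy term by itself: splitting one molecule into two trades vibration for translation and rotation; beside the entropy term stands -3.4 kcal/mol of zero-point energy and thermal enthalpy. Across all classes, over 8,144 computed steps in which one molecule becomes two (none larger than 24 non-hydrogen atoms), the middle one of the corrections is -15.1 kcal/mol; four in five stay between -17.1 kcal/mol and -13.3 kcal/mol; where no class is known, take 15.1 kcal/mol off the electronic reaction energy and keep a margin of 2.0 kcal/mol. The margin is too narrow for some kinds of splitting, though, which take off about 18 kcal/mol. The 226 steps counted for this class have their median correction at -16.5 kcal/mol, and four in five of the corrections lie between -17.0 kcal/mol and -15.8 kcal/mol; the step told here stands inside that range. For a further step of the class: take 16.5 kcal/mol off its electronic reaction energy to obtain the one in free energy; margin 0.7 kcal/mol, as far as that range reaches from the median; the margins told here describe the correction's spread, not the reaction energy's accuracy. For this step the count of molecules alone leads to 26.4 kcal/mol, the calculation to 25.5 kcal/mol: a gap of 0.9 kcal/mol, inside the count's margin of 2.0 kcal/mol. By the class's median, 41.5 kcal/mol less 16.5 kcal/mol, the estimate for this step is 25.0 kcal/mol: a gap of 0.5 kcal/mol to the computed 25.5 kcal/mol, inside the class's margin of 0.7 kcal/mol; the nearer estimate is the class's. On the same geometries the more reliable ωB97M-V/def2-TZVP gives this step an electronic reaction energy of +30.6 kcal/mol.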